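In `COc1ccc([C@:9]2(C)[CH:7]=[CH:5][O:4]2)cc1>>COc1ccc(/[C:9](C)=[CH:7]/[CH:5]=[O:4])cc1` one bond has to break, O4-C9, and no bond forms between atoms that were apart. O4-C5 rises to a double bond, C7-C9 rises to a double bond, and C5-C7 drops to a single bond. The reactant holds a four-membered ring, and the product keeps only the aryl ring. C9 bears a methyl group and the aryl ring with its methoxy group. The step drawn here, read from left to right, is a four-electron ring opening of a 2H-oxete.

How high is the barrier of this step, and which number answers that question once the starting point, the level and the medium are named? From where is it counted? What does a change of level do to it while the geometries stay fixed? What does a continuum medium do to it?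

For this discussion, energies are given in electronic energy at ωB97M-V/def2-TZVP//B3LYP-D3(BJ)/def2-SVP in the gas phase, unless something else is named, and a barrier is counted from the reactant at its lowest located minimum. For the opening of the ring, the calculation finds a barrier in electronic energy above the reactant at its lowest located minimum at ωB97M-V/def2-TZVP//B3LYP-D3(BJ)/def2-SVP in the gas phase that comes to 21.3 kcal/mol. The same saddle point can be counted a second way. That count comes out as a barrier in electronic energy above the minimum at the reactant end of the path at ωB97M-V/def2-TZVP//B3LYP-D3(BJ)/def2-SVP in the gas phase that comes to 21.3 kcal/mol.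

Now the level of theory. The structures stay as they are, and only the evaluation of the energy changes. With the saddle point and the minima on both sides kept as optimised at B3LYP-D3(BJ)/def2-SVP, the barrier in electronic energy above the reactant at its lowest located minimum in the gas phase comes to 16.8 kcal/mol at B3LYP-D3(BJ)/def2-SVP, 25.3 kcal/mol at M06-2X/6-31G(d), 20.5 kcal/mol at ωB97X-D/6-311+G(d,p), 23.3 kcal/mol at ωB97X-D/def2-SVP and 21.3 kcal/mol at ωB97M-V/def2-TZVP. Each of these can be set against the level of the geometry itself. For the first comparison, in electronic energy in the gas phase, the change from B3LYP-D3(BJ)/def2-SVP to M06-2X/6-31G(d)//B3LYP-D3(BJ)/def2-SVP raises the barrier, counted from the reactant at its lowest located minimum, by 8.5 kcal/mol. For the second, in electronic energy in the gas phase, the change from B3LYP-D3(BJ)/def2-SVP to ωB97X-D/def2-SVP//B3LYP-D3(BJ)/def2-SVP raises the barrier, counted from the reactant at its lowest located minimum, by 6.6 kcal/mol. For the third, in electronic energy in the gas phase, the change from B3LYP-D3(BJ)/def2-SVP to ωB97X-D/6-311+G(d,p)//B3LYP-D3(BJ)/def2-SVP raises the barrier, counted from the reactant at its lowest located minimum, by 3.7 kcal/mol.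

Last comes the medium. Going from the gas phase to a conductor-like polarizable continuum model of acetonitrile at B3LYP-D3(BJ)/def2-SVP, in electronic energy, lowers the barrier, counted from the reactant at its lowest located minimum, by 3.0 kcal/mol. In the second model, going from the gas phase to the SMD (solvation model based on density) continuum model of acetonitrile at B3LYP-D3(BJ)/def2-SVP, in electronic energy, lowers the barrier, counted from the reactant at its lowest located minimum, by 2.6 kcal/mol. Going from the gas phase to a conductor-like polarizable continuum model of toluene at B3LYP-D3(BJ)/def2-SVP, in electronic energy, lowers the barrier, counted from the reactant at its lowest located minimum, by 1.5 kcal/mol. In its second model, going from the gas phase to the SMD (solvation model based on density) continuum model of toluene at B3LYP-D3(BJ)/def2-SVP, in electronic energy, lowers the barrier, counted from the reactant at its lowest located minimum, by 1.5 kcal/mol.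

Where does the opening lead? The ring has gone in `COc1ccc(/C(C)=C/C=O)cc1`. The opening shows a reaction energy in electronic energy between the minima at the two ends of the path at ωB97M-V/def2-TZVP//B3LYP-D3(BJ)/def2-SVP in the gas phase that comes to -24.0 kcal/mol. The same path shows a reaction energy in electronic energy between the minima at the two ends of the path at B3LYP-D3(BJ)/def2-SVP in the gas phase that comes to -30.6 kcal/mol.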